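What has to be known before a barrier for this step can be quoted? Begin with the drawing: `CO[CH2:6][C:1]1([O:5][C:7](SC)=[S:8])CCCC1>>CO[CH:6]=[C:1]1CCCC1.CS[C:7](=[O:5])[SH:8]`. C1 is a carbon of the five-membered ring and carries O5, the oxygen that links it to C7. C7 holds the methylthio group and a double bond to S8. Next to C1 stands C6, a methylene carbon with the methoxy group and H6. The bond changes can be read off: a new H6-S8 bond forms, H6-C6 breaks and C1-O5 breaks, while C6-C1 rises to a double bond, O5-C7 rises to a double bond and C7-S8 drops to a single bond. As drawn, from left to right, this step is a Chugaev elimination.

At the saddle point the reacting atoms form a ring of six atoms. How high does that saddle point lie, and how much does the number depend on the level? The saddle point and the minima on both sides were optimised at B3LYP-D3(BJ)/def2-SVP, and every other level here is a single point on those geometries. The level is B3LYP-D3(BJ)/def2-SVP in the gas phase, the energies are given in electronic energy and a barrier is counted from the reactant at its lowest located minimum, unless something else is named.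

What does the geometry's own level say? For the saddle point the calculation finds a barrier of 27.7 kcal/mol at B3LYP-D3(BJ)/def2-SVP in the gas phase, in electronic energy, above the reactant at its lowest located minimum. And what of the two ends of the step? Between them stands a reaction energy of 11.5 kcal/mol at B3LYP-D3(BJ)/def2-SVP in the gas phase, in electronic energy, between the separate, relaxed molecules of the two sides.

A careful reader now changes one thing at a time. Two further levels differ from the geometry's own in basis set alone. The first single point brings a barrier of 28.2 kcal/mol at B3LYP-D3(BJ)/6-31G(d)//B3LYP-D3(BJ)/def2-SVP in the gas phase, in electronic energy, above the reactant at its lowest located minimum. For the two ends it gives a reaction energy of 14.3 kcal/mol at B3LYP-D3(BJ)/6-31G(d)//B3LYP-D3(BJ)/def2-SVP in the gas phase, in electronic energy, between the separate, relaxed molecules of the two sides. What is the difference in the barrier? From B3LYP-D3(BJ)/def2-SVP to B3LYP-D3(BJ)/6-31G(d)//B3LYP-D3(BJ)/def2-SVP the barrier, counted from the reactant at its lowest located minimum, moves by 0.5 kcal/mol: the two values count as about the same; both barriers are in electronic energy in the gas phase.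

The other basis set brings a barrier of 25.8 kcal/mol at B3LYP-D3(BJ)/def2-TZVP//B3LYP-D3(BJ)/def2-SVP in the gas phase, in electronic energy, above the reactant at its lowest located minimum. And the two ends? Here the calculation has a reaction energy of 5.8 kcal/mol at B3LYP-D3(BJ)/def2-TZVP//B3LYP-D3(BJ)/def2-SVP in the gas phase, in electronic energy, between the separate, relaxed molecules of the two sides. Does this barrier differ from the starting number? From B3LYP-D3(BJ)/def2-SVP to B3LYP-D3(BJ)/def2-TZVP//B3LYP-D3(BJ)/def2-SVP the barrier, counted from the reactant at its lowest located minimum, falls by 1.9 kcal/mol; both barriers are in electronic energy in the gas phase.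

Two levels remain, under other names. What do they say? One of them delivers a barrier of 29.5 kcal/mol at PBE0-D3(BJ)/def2-TZVP//B3LYP-D3(BJ)/def2-SVP in the gas phase, in electronic energy, above the reactant at its lowest located minimum. For the two ends it has a reaction energy of 9.8 kcal/mol at PBE0-D3(BJ)/def2-TZVP//B3LYP-D3(BJ)/def2-SVP in the gas phase, in electronic energy, between the separate, relaxed molecules of the two sides. How large is the gap to the geometry's own level? From B3LYP-D3(BJ)/def2-SVP to PBE0-D3(BJ)/def2-TZVP//B3LYP-D3(BJ)/def2-SVP the barrier, counted from the reactant at its lowest located minimum, rises by 1.8 kcal/mol; both barriers are in electronic energy in the gas phase.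

The last level to ask about brings a barrier of 35.4 kcal/mol at M06-2X/def2-TZVP//B3LYP-D3(BJ)/def2-SVP in the gas phase, in electronic energy, above the reactant at its lowest located minimum. Its figure for the two ends is a reaction energy of 10.7 kcal/mol at M06-2X/def2-TZVP//B3LYP-D3(BJ)/def2-SVP in the gas phase, in electronic energy, between the separate, relaxed molecules of the two sides. What separates that barrier from the starting number? From B3LYP-D3(BJ)/def2-SVP to M06-2X/def2-TZVP//B3LYP-D3(BJ)/def2-SVP the barrier, counted from the reactant at its lowest located minimum, rises by 7.7 kcal/mol; both barriers are in electronic energy in the gas phase.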